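The question is which bonds change between which atoms in the step `COC(=O)Oc1ccc(-[c:1]2[n:9][n:3][n:6](C)[n:2]2)cc1>>COC(=O)Oc1ccc([C:1]#[N+:2][N-:6]C)cc1.[N:9]#[N:3]`, and what barrier the calculation assigns to it. C1, the single carbon of the tetrazole ring, carries a benzene ring, and the position para to C1 on that benzene ring carries the oxygen of a methyl carbonate group. N6 carries a methyl group. The ring atoms N2, N3 and N9 carry no substituent. The five-membered ring runs C1, N9, N3, N6, N2 and back to C1: C1 has N9 and N2 as neighbours, N6 has N3 and N2 as neighbours, and N3 is bonded to N9. N2 stands between the two substituted ring atoms, and the pair N3 and N9 lies on the other side of the ring.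

The step drawn here, read from left to right, is a loss of dinitrogen from a 2,5-disubstituted tetrazole to a nitrile imine.

Two ring bonds break, C1-N9 and N6-N3. They flank the pair N3 and N9, and their loss takes that pair out of the ring as a molecule of its own. N3-N9, a ring bond on the left, is the triple bond of dinitrogen on the right. The open chain that remains runs through C1, N2 and N6. C1-N2 is drawn there as a triple bond, with a formal positive charge on N2; N6 bears a formal negative charge and keeps its methyl group, and C1 keeps its benzene ring. The reactant as drawn carries no formal charges. The benzene ring and the methyl carbonate group are drawn alike on both sides. The step takes one molecule to two.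

Electronic energies in the gas phase, barriers from the reactant at its lowest located minimum; both levels on geometries from B3LYP-D3(BJ)/def2-SVP. Between B3LYP/def2-SVP and B3LYP-D3(BJ)/def2-SVP this step's barrier moves by -0.1 kcal/mol: from 44.4 kcal/mol to 44.3 kcal/mol. Of its class 171 steps are computed alike: for them that move has a median of -0.1 kcal/mol, and eight of ten lie between -0.6 kcal/mol and +0.2 kcal/mol: this step lies inside that span. The class's median move, -0.1 kcal/mol, is small: what counts on a next step of this class computed alike is the allowance: the barrier at B3LYP/def2-SVP with the median added came within 0.5 kcal/mol of the barrier at B3LYP-D3(BJ)/def2-SVP in eight of ten or more of these steps. On this step itself 44.4 kcal/mol with the median added gives 44.3 kcal/mol, 0.0 kcal/mol from the 44.3 kcal/mol at B3LYP-D3(BJ)/def2-SVP: within that allowance; taken as it is, the barrier at B3LYP/def2-SVP misses that at B3LYP-D3(BJ)/def2-SVP by 0.1 kcal/mol; this step is one of the 171 steps counted.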